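`Fc1cc(F)cc([C:7]2=[CH:5][CH:1]=[CH:9][CH2:3][S:6]2)c1>>Fc1cc(F)cc([C:7](/[CH:5]=[CH:1]\[CH:9]=[CH2:3])=[S:6])c1`

`COC(=O)[C:7]1=[CH:5][CH:1]=[CH:9][CH2:3][S:6]1>>COC(=O)[C:7](/[CH:5]=[CH:1]\[CH:9]=[CH2:3])=[S:6]`

One class holds both reactions shown: taken from left to right as drawn, either one is a six-electron ring opening of a 2H-thiopyran, in which the bond from sulfur to the saturated ring carbon breaks, to an open-chain thiocarbonyl compound with a cis middle double bond.

One change between the two structures: the group on C7. In the 3,5-difluorophenyl member it is a 3,5-difluorophenyl ring, bound through a ring carbon; in the methoxycarbonyl member it is a methoxycarbonyl group, bound through its carbonyl carbon. The bond changes are the same for both, so I note them once. Left-hand side: a ring of six atoms, running S6, C7, C5, C1, C9, C3, with double bonds at C7-C5 and C1-C9 and a methylene at C3, bonded to sulfur. Right-hand side: no ring, just an open chain with the thiocarbonyl sulfur S6 at one end and a methylene end, C3, at the other, the chain running S6, C7, C5, C1, C9, C3. S6-C3 breaks, and that is what opens the ring. S6-C7, C1-C5 and C3-C9 each rise to a double bond. C5-C7 and C9-C1 each drop to a single bond. Where the group sits: on C7 on both sides, so directly on an atom whose bonds change. On the left, C7 is the ring carbon bonded to S6 and C5; on the right, C7 is the thiocarbonyl carbon, still bonded to S6 and C5.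

Reaction energies are ranked with their signs, the more negative being the lower, and not ranked at 1.0 kcal/mol or less apart; for both members the reaction energy is taken between the reactant and the product, each at its lowest located minimum, right-hand side less left-hand side; what is compared throughout is the electronic reaction energy in the gas phase; the structures of reactants and products were optimised once, at B3LYP-D3(BJ)/def2-SVP, and both levels use them.

At M06-2X/def2-TZVP the 3,5-difluorophenyl member shows a reaction energy of 20.6 kcal/mol, the methoxycarbonyl member one of 24.2 kcal/mol: a difference of 3.6 kcal/mol, and the 3,5-difluorophenyl member lies lower.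

The reaction energies at ωB97M-V/def2-TZVP are 21.4 kcal/mol (the 3,5-difluorophenyl member) and 25.3 kcal/mol (the methoxycarbonyl member); the two differ by 3.9 kcal/mol, with the 3,5-difluorophenyl member the lower.

Subtracting the 3,5-difluorophenyl member's reaction energy from the methoxycarbonyl member's gives the energy of a formal exchange: the methoxycarbonyl member's reaction forwards, the 3,5-difluorophenyl member's backwards.

The shifts from M06-2X/def2-TZVP to ωB97M-V/def2-TZVP are +0.8 kcal/mol (the 3,5-difluorophenyl member) and +1.1 kcal/mol (the methoxycarbonyl member); with its sign, the difference is +3.6 kcal/mol before and +3.9 kcal/mol after the change, 0.3 kcal/mol apart.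

For this class the count runs over 263 pairs, which draw on 242 reactions: this change of level shifts a reaction energy by 1.4 kcal/mol and the difference within a pair by 0.3 kcal/mol, median sizes; in eight pairs out of ten the difference changes by at most 0.5 kcal/mol; for the 221 pairs that can be ranked at M06-2X/def2-TZVP, the ranking at ωB97M-V/def2-TZVP is the same in 217, reversed in none and too close to call in 4; this pair was itself counted for the class.

For one more pair from the class, the difference at M06-2X/def2-TZVP serves as the estimate at ωB97M-V/def2-TZVP, to within 0.5 kcal/mol eight times out of ten; the lower member stays the lower in 217 of 221 pairs that can be ranked; one reaction energy alone shifts by 1.4 kcal/mol in the median, at least double the 0.3 kcal/mol of a difference; what is measured is the change of level, not the error of either level.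

In this pair the difference changes by 0.3 kcal/mol, within the rule's 0.5 kcal/mol; and the 3,5-difluorophenyl member keeps the lower reaction energy from M06-2X/def2-TZVP to ωB97M-V/def2-TZVP.

How often such an estimate holds was counted on some computed cases of the class; for further cases it may hold less often.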